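I start with what is drawn. The diene is `C=CC(=C)C#N`, with labels `N#C[C:6]([CH:8]=[CH2:2])=[CH2:9]`. Its cyano group sits on C6, an inner carbon. C9 and C2 are the two methylene ends, and C8 carries only hydrogen. The partner is `C=CC(=O)C(F)(F)F`, with labels `O=C(C(F)(F)F)[CH:7]=[CH2:4]`. Its alkene is C7 and C4. C7 bears the carbonyl group, and the trifluoromethyl group hangs on that carbonyl carbon. C4 is a plain methylene end.

Now the product, `N#C[C:6]1=[CH:8][CH2:2][C@H:7](C(=O)C(F)(F)F)[CH2:4][CH2:9]1`. I trace the ring. C2-C7 forms. C9-C4 forms. C8-C6 rises to a double bond. C2-C8 drops to a single bond, C6-C9 drops to a single bond, and C7-C4 drops to a single bond. Two bonds form, so a ring closes. At the saddle point the reacting atoms form a ring of six atoms, endo, with the diene s-cis.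

That is the step. Now my questions. How high is the barrier? From which starting point do I count it? What does each level give on the same geometries? What does a solvent model do to it?

I need a convention before any energy: unless something else is named, an energy here is an electronic energy at ωB97M-V/def2-TZVP on geometries from B3LYP-D3(BJ)/def2-SVP in the gas phase, and a barrier is counted from the separated molecules.

On that footing the calculation gives a barrier in electronic energy above the separated molecules at ωB97M-V/def2-TZVP//B3LYP-D3(BJ)/def2-SVP in the gas phase that comes to 13.3 kcal/mol.

Next, the starting point. Is there a second place to count from? I find a barrier in electronic energy above the complex of the two partners at ωB97M-V/def2-TZVP//B3LYP-D3(BJ)/def2-SVP in the gas phase that comes to 13.7 kcal/mol. How far apart do the two zeros lie at the level of the geometry itself? There, counted from the complex of the two partners the barrier in electronic energy at B3LYP-D3(BJ)/def2-SVP in the gas phase is 3.2 kcal/mol higher than counted from the separated molecules. One caution: in a basis of this size each partner borrows the other's basis functions once the two are close, which lowers the complex and the transition state by a few kcal/mol against the separated molecules (basis-set superposition).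

Next, the level. The geometries stay fixed and only the energy is taken anew. Side by side, the barrier in electronic energy above the separated molecules in the gas phase, always with the saddle point and the minima on both sides as optimised at B3LYP-D3(BJ)/def2-SVP, comes to 5.0 kcal/mol at B3LYP-D3(BJ)/def2-SVP, 4.5 kcal/mol at B3LYP-D3(BJ)/6-31G(d), 9.5 kcal/mol at B3LYP-D3(BJ)/def2-TZVP, 13.6 kcal/mol at ωB97X-D/def2-TZVP and 13.3 kcal/mol at ωB97M-V/def2-TZVP.

I take the shifts one at a time, each against the geometry's own level. For the other small basis, in electronic energy in the gas phase, the change from B3LYP-D3(BJ)/def2-SVP to B3LYP-D3(BJ)/6-31G(d)//B3LYP-D3(BJ)/def2-SVP moves the barrier, counted from the separated molecules, by 0.5 kcal/mol, which counts as about the same. For the same functional in the triple-zeta basis, in electronic energy in the gas phase, the change from B3LYP-D3(BJ)/def2-SVP to B3LYP-D3(BJ)/def2-TZVP//B3LYP-D3(BJ)/def2-SVP raises the barrier, counted from the separated molecules, by 4.5 kcal/mol. With a change of functional as well, in electronic energy in the gas phase, the change from B3LYP-D3(BJ)/def2-SVP to ωB97X-D/def2-TZVP//B3LYP-D3(BJ)/def2-SVP raises the barrier, counted from the separated molecules, by 8.6 kcal/mol.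

Last, the surroundings. I take four cases in turn. Going from the gas phase to a conductor-like polarizable continuum model of toluene at B3LYP-D3(BJ)/def2-SVP, in electronic energy, moves the barrier, counted from the separated molecules, by 0.9 kcal/mol, which counts as about the same. Going from the gas phase to the SMD (solvation model based on density) continuum model of toluene at B3LYP-D3(BJ)/def2-SVP, in electronic energy, moves the barrier, counted from the separated molecules, by 1.0 kcal/mol, which counts as about the same. Going from the gas phase to a conductor-like polarizable continuum model of acetonitrile at B3LYP-D3(BJ)/def2-SVP, in electronic energy, lowers the barrier, counted from the separated molecules, by 2.0 kcal/mol. And finally, going from the gas phase to the SMD (solvation model based on density) continuum model of acetonitrile at B3LYP-D3(BJ)/def2-SVP, in electronic energy, lowers the barrier, counted from the separated molecules, by 3.0 kcal/mol.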